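The forecaster pictured `C#[C:6][CH2:5][C:7]#[C:4][NH2:2]>>C#[C:6][C:7]([C-:4]=[NH2+:2])=[CH2:5]` as a shift of the ethynyl group across one bond, with C6 expected to leave C5 and to settle on the neighbouring C7. In the reactant the methylene carbon C5 links the terminal alkyne unit through C6 to the alkyne carbon C7, and C7 is triple-bonded to C4, which bears the amino group N2. As drawn, the C5-C6 bond breaks and the new C7-C6 bond forms, C5-C7 rises to a double bond, C4-C7 drops to a single bond and N2-C4 rises to a double bond. The drawn product has C7 joined to C6, C4 and the methylene end C5, with a formal negative charge on C4 and a formal positive charge on N2.

The forecaster reasoned that skeletal shifts across a triple bond are costly. The triple bond would have to bend strongly, and the migrating group would have to bridge both carbons at the transition state. The lone pair on N2 should ease this cost by stabilising the electron-deficient centre developing on C4. The forecaster judged the ethynyl group a reasonably good migrating group, since its pi system could bridge; it reasoned that the move from a saturated carbon to an alkyne carbon would still be expensive. The forecaster thought the product would stay considerably above the reactant in energy. The forecaster concluded that such a step would have a product-like transition state. C6 should then stand closer to C7 than to C5, with C7-C6 nearly formed and C5-C6 substantially stretched. Distances were guessed for both bridging bonds, with the breaking bond expected to be the longer. The forecaster expected a high barrier and a late transition state.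

The calculation locates a saddle point with a single imaginary frequency of 495i cm-1, and the path has a single stage. The departing carbon starts out at a C5-C6 distance of 1.47 Å at the reactant end of the path. In the optimised transition state the same pair of atoms stands at a C5-C6 distance of 1.67 Å at the transition state. The forecast of 1.98 Å for C5-C6 was 0.31 Å too long. On the side of the new bond, the same structure has a C7-C6 distance of 1.51 Å. The forecast of 1.80 Å for C7-C6 was 0.29 Å too long. The path ends with a C7-C6 distance of 1.43 Å at the product end of the path. The motion across the barrier top divides unevenly: of the stretching of the two forming and breaking bonds in the imaginary mode, C5-C6 makes up 84%.

How far have the bonds come at this point? The charges are IAO charges and the bond orders are of Wiberg's kind, in the IAO basis, at B3LYP-D3(BJ)/def2-SVP. The saddle point carries a C7-C6 bond order of 0.86 at the transition state and a C5-C6 bond order of 0.62. Around the rest of the skeleton stand an N2-C4 bond order of 1.50, a C4-C7 bond order of 1.50 and a C5-C7 bond order of 1.18. The migrating carbon carries -0.01 e on C6 at the reactant end of the path, set against 0.03 e on C6 at the transition state. C7-C6 stands at 79% of its change in bond order, while C5-C6 stands at 41% of its change in bond order. The two forming and breaking bonds have made 60% of their change in bond order on average, and the blind forecast that the transition state would be late does not hold: the saddle point is central.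

Now the energetics. Unless something else is named, an energy here is an electronic energy at ωB97M-V/def2-TZVP on geometries from B3LYP-D3(BJ)/def2-SVP in the gas phase, and a barrier is counted from the minimum at the reactant end of the path. Between the two ends of the step, the calculation has a reaction energy in electronic energy between the minima at the two ends of the path at ωB97M-V/def2-TZVP//B3LYP-D3(BJ)/def2-SVP in the gas phase that comes to 11.1 kcal/mol. Turning to the height of the climb, the barrier in electronic energy above the minimum at the reactant end of the path in the gas phase, always with the saddle point and the minima on both sides as optimised at B3LYP-D3(BJ)/def2-SVP, comes to 68.8 kcal/mol at B3LYP-D3(BJ)/def2-SVP, 76.9 kcal/mol at M06-2X/def2-TZVP and 76.0 kcal/mol at ωB97M-V/def2-TZVP. The blind forecast of 52.0 kcal/mol for the barrier in electronic energy above the minimum at the reactant end of the path at ωB97M-V/def2-TZVP//B3LYP-D3(BJ)/def2-SVP in the gas phase was 24.0 kcal/mol too low.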